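In `C/[N:8]=[N+:1](\C)[N-:4]C(=O)C(F)(F)F.C/[CH:2]=[CH:3]/[N+](=O)[O-]>>C[N:8]1[N:1](C)[N:4](C(=O)C(F)(F)F)[C@@H:3]([N+](=O)[O-])[C@@H:2]1C`, N8-C2 and N4-C3 have to be made, and N8-N1 and C2-C3 have to become single bonds. As drawn, from left to right, this step is a 1,3-dipolar cycloaddition of an azimine to an alkene.

The azimine `C/[N:8]=[N+:1](\C)[N-:4]C(=O)C(F)(F)F` is an open chain of three nitrogens, N8, N1 and N4. N8 carries a methyl group and is joined by a double bond to N1. N1, the middle atom of the chain, carries the second methyl group and the formal positive charge, and a single bond links it to N4. N4 carries the formal negative charge and a trifluoroacetyl group, attached through its carbonyl carbon. The alkene `C/[CH:2]=[CH:3]/[N+](=O)[O-]` has its double bond between C2 and C3, with the two substituents drawn trans. C2 carries a methyl group and one hydrogen; C3 carries a nitro group and one hydrogen.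

Each end of the nitrogen chain meets one alkene carbon. N8, the end with the methyl group, bonds to C2, the carbon with the methyl group. N4, the end with the trifluoroacetyl group, bonds to C3, the carbon with the nitro group. The product `C[C@H:2]1[C@H:3]([N+](=O)[O-])[N:4](C(=O)C(F)(F)F)[N:1](C)[N:8]1C` holds a new five-membered ring of three nitrogens and two carbons, closed by N8-C2 and N4-C3. In this ring the formal charges on N1 and N4 are gone, and every ring bond is single.

Gas phase, electronic energies, barriers from the separated molecules; the geometries come from B3LYP-D3(BJ)/def2-SVP. The path computed for this step runs through the exo saddle point. Between B3LYP/def2-SVP and B3LYP-D3(BJ)/def2-SVP this step's barrier moves by -10.5 kcal/mol: from 19.5 kcal/mol to 9.0 kcal/mol. The class's own record, 154 steps computed alike: a median move of -10.3 kcal/mol, eight of ten from -11.6 kcal/mol to -8.5 kcal/mol: this step lies inside that span. A next step of this class computed alike: its barrier at B3LYP/def2-SVP plus the class's median, give or take 1.8 kcal/mol, is what to expect at B3LYP-D3(BJ)/def2-SVP: it held in eight of ten or more of these steps. For this step the sum is 9.2 kcal/mol and the barrier at B3LYP-D3(BJ)/def2-SVP 9.0 kcal/mol: 0.2 kcal/mol apart, within the allowance. With the geometries unchanged, a better level, ωB97M-V/def2-TZVP, gives this step a barrier of 18.2 kcal/mol.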